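`CC/[C:6](C)=[S+:3]/[O-:4].c1coc([C:2]#[CH:5])n1>>CC[C@:6]1(C)[S:3][O:4][CH:5]=[C:2]1c1ncco1`

`C/[C:6](CC#N)=[S+:3]\[O-:4].c1coc([C:2]#[CH:5])n1>>C[C@:6]1(CC#N)[S:3][O:4][CH:5]=[C:2]1c1ncco1`

The two reactions shown share their class: either one, taken from left to right as drawn, is a 1,3-dipolar cycloaddition of a sulfine (a thiocarbonyl oxide) to an alkyne.

The ethyl member and the cyanomethyl member share their alkyne, a terminal one whose carbon C2 bears an oxazole ring and whose carbon C5 bears hydrogen. On the left-hand side of each reaction stand two molecules: that alkyne and a sulfine, in which C6 is double-bonded to S3 and S3 carries O4, with a formal positive charge on S3 and a formal negative charge on O4. On the right-hand side stands one neutral molecule with a ring of five atoms, running C6, S3, O4, C5, C2. Two bonds are new there: C6-C2 and O4-C5. No bond between labelled atoms is gone. C6-S3 drops to a single bond, and C2-C5, triple on the left-hand side, is a double bond on the right-hand side. The one changed group is a substituent on C6, which also bears a methyl group: an ethyl group in the ethyl member, a cyanomethyl group in the cyanomethyl member. On each side this group sits directly on C6, an atom whose bonds change, and the cyano group of the cyanomethyl member is joined to C6 through a methylene carbon.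

Gas phase and electronic energy are common to the four reaction energies; which member has the lower, that is the more negative, reaction energy is said only for differences above 1.0 kcal/mol; both reaction energies are defined alike: the difference between the separate, relaxed molecules of the two sides, with the left-hand side subtracted; at neither level is a structure relaxed again: reactants and products stand as optimised at B3LYP-D3(BJ)/def2-SVP.

Taken at B3LYP-D3(BJ)/def2-SVP, the reaction energy is -67.9 kcal/mol in the ethyl member's case and -69.6 kcal/mol in the cyanomethyl member's; the difference comes to 1.7 kcal/mol, and the lower value belongs to the cyanomethyl member.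

For the reaction energy at B3LYP-D3(BJ)/def2-TZVP the calculation returns -48.2 kcal/mol for the ethyl member and -50.7 kcal/mol for the cyanomethyl member, so that the cyanomethyl member lies 2.5 kcal/mol lower.

The difference, the cyanomethyl member's reaction energy less the ethyl member's, is itself a reaction energy: that of a formal exchange, the cyanomethyl member's reaction run forwards and the ethyl member's run backwards.

The step from B3LYP-D3(BJ)/def2-SVP to B3LYP-D3(BJ)/def2-TZVP changes the reaction energy of the ethyl member by +19.7 kcal/mol and that of the cyanomethyl member by +18.9 kcal/mol; the difference between the two changes by 0.8 kcal/mol, from -1.7 kcal/mol to -2.5 kcal/mol.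

From 461 reactions of this class 566 pairs were formed and counted: by size, reaction energies shift by 18.9 kcal/mol in the median and differences change by 0.6 kcal/mol; eight in ten differences change by no more than 1.3 kcal/mol; for the 435 pairs that can be ranked at B3LYP-D3(BJ)/def2-SVP, the ranking at B3LYP-D3(BJ)/def2-TZVP is the same in 389, reversed in none and too close to call in 46; this pair is part of that count.

For one more pair from the class, take the difference as it stands at B3LYP-D3(BJ)/def2-SVP and use that value at B3LYP-D3(BJ)/def2-TZVP: eight pairs out of ten stay within 1.3 kcal/mol; the ranking is kept in 389 of 435 ranked pairs; for a single reaction energy the median shift is 18.9 kcal/mol, two times the difference's 0.6 kcal/mol or more; the accuracy of either level is not what these counts test.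

For this pair the rule is off by 0.8 kcal/mol, a miss within the 1.3 kcal/mol that covers eight pairs in ten; and the cyanomethyl member keeps the lower reaction energy from B3LYP-D3(BJ)/def2-SVP to B3LYP-D3(BJ)/def2-TZVP.

How often such an estimate holds was counted on some computed cases of the class; for further cases it may hold less often.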